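`[H]/[N:2]=[C:6](\C)CO[CH:7]([NH2:3])[CH3:5]`

Start with what is drawn. C6 is an imine carbon: it carries the imine nitrogen N2, a methyl group and a methylene that leads to the ether oxygen. On the far side of that oxygen sits C7, which carries one hydrogen, the methyl carbon C5 and the amine nitrogen N3. H3 is one of the two hydrogens on N3. The step as drawn is `[H]/[N:2]=[C:6](\C)CO[CH:7]([NH2:3])[CH3:5]>>[H]/[N:3]=[CH:7]\OC[C:6](C)([NH2:2])[CH3:5]`.

Read the two sides against each other. C6-C5 forms and C5-C7 breaks: the methyl group passes from C7 to C6. N2-H3 forms and N3-H3 breaks: H3 passes from N3 to N2. C7-N3 rises to a double bond and C6-N2 drops to a single bond, and the imine now stands at the C7 end of the chain. The reacting atoms N2, C6, C5, C7, N3 and H3 make a ring of six atoms at the transition state.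

From the structures one would expect the hydrogen to be the easy part. The forecaster reasoned that an amine hydrogen would cost little to pass to an imine nitrogen. The forecaster argued that a carbon group would have to travel through a costly three-centre arrangement, and that this transfer should set the height of the barrier. The forecaster expected N3-H3 to change before C5-C7, since the hydrogen would relocate ahead of the methyl group. The forecaster judged the carbon-carbon bonding to be the decisive event, so the transition state should be late. The path was expected to run in two stages, with hydrogen relocation followed by methyl migration.

Now to the calculation. For the energies, the level is B3LYP-D3(BJ)/def2-SVP in the gas phase and the energies are given in electronic energy, unless something else is named; a barrier is counted from the minimum at the reactant end of the path. For the bonds, the bond orders are of Wiberg's kind, in the IAO basis.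

Where does the transition state lie? The transition state comes at 45% of the stretch of the path in which the bonds change. Watching C5 and H3 in transit, one finds that 45% into the stretch of the path in which the bonds change, the electronic energy at B3LYP-D3(BJ)/def2-SVP in the gas phase stands at 84.2 kcal/mol above the minimum at the reactant end of the path; C6-C5 is 2.35 Å long (bond order 0.31), N2-H3 is 1.11 Å long (0.67), C5-C7 is 2.03 Å long (0.51), N3-H3 is 1.55 Å long (0.22).

Two values for the height of this saddle point belong here. One is an 89.4 kcal/mol barrier in electronic energy above the minimum at the reactant end of the path at ωB97M-V/def2-TZVP//B3LYP-D3(BJ)/def2-SVP in the gas phase. The other is an 84.2 kcal/mol barrier in electronic energy above the minimum at the reactant end of the path at B3LYP-D3(BJ)/def2-SVP in the gas phase. The blind forecast of 52.0 kcal/mol for the barrier in electronic energy above the minimum at the reactant end of the path at B3LYP-D3(BJ)/def2-SVP in the gas phase lies 32.2 kcal/mol under the calculated value. On the position of the saddle point, the blind forecast that the transition state would be late does not hold: the four forming and breaking bonds have made 57% of their change in bond order at the transition state, on average: by that measure (under 40% early, over 60% late) it is central; where it lies on the way, in per cent of the stretch, is another measure.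

Do the bonds change together or one after the other? The blind forecast that N3-H3 would change before C5-C7 along the path has the numbers leaning in its favour: they put N3-H3 ahead, though not by enough on every measure for a firm call. Bond by bond, N3-H3 reaches half of its change at 37% of the stretch of the path in which the bonds change, and C5-C7 reaches half of its change at 46% of that stretch. N3-H3 is further along than C5-C7 at the transition state.

How many stages does the path have? The blind forecast that the path would run in two stages does not hold: the path has a single stage.

Turning to C6-C5 and N2-H3, we reach a point where 99% into the stretch of the path in which the bonds change, the electronic energy at B3LYP-D3(BJ)/def2-SVP in the gas phase stands at 35.9 kcal/mol above the minimum at the reactant end of the path; C6-C5 is 1.85 Å long (bond order 0.89), N2-H3 is 1.02 Å long (0.89), C5-C7 is 2.47 Å long (0.03), N3-H3 is 1.96 Å long (0.03). The point at 99% of that stretch is not the path's end: its energy stands 40.1 kcal/mol above the minimum at the product end of the path. The step has a reaction energy in electronic energy between the minima at the two ends of the path at B3LYP-D3(BJ)/def2-SVP in the gas phase that comes to -4.2 kcal/mol.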